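The chloro member is `C[C:5]1=[C:3](Cl)[CH2:7][C:1](=[O:8])[CH2:9]1>>C[C:5]([C:3](Cl)=[CH2:7])=[CH2:9].[C-:1]#[O+:8]`, and the cyclopentyl member is `C[C:5]1=[C:3](C2CCCC2)[CH2:7][C:1](=[O:8])[CH2:9]1>>C[C:5]([C:3](C1CCCC1)=[CH2:7])=[CH2:9].[C-:1]#[O+:8]`. One class holds both reactions shown: taken from left to right as drawn, either one is a cheletropic loss of carbon monoxide from a cyclic ketone to a diene.

Both members start from a five-membered cyclic ketone and end in two separate molecules. In that ring, C1 is the carbonyl carbon, double-bonded to O8 and bonded to the methylene carbons C7 and C9; C3 and C5 carry the ring double bond, and a methyl group stands on C5. The right-hand side of each reaction holds carbon monoxide, made of C1 and O8, and an open-chain diene with C7 and C9 as its two methylene ends. The bond changes are the same in both members. C7-C1 breaks and C9-C1 breaks, which opens the ring. C7-C3 rises to a double bond, C5-C9 rises to a double bond, and C3-C5 drops to a single bond. C1-O8 rises to a triple bond. The one group that is changed stands on C3: a chlorine atom in the chloro member, a cyclopentyl ring joined through one of its carbons in the cyclopentyl member. C3 is itself an atom whose bonds change. On the left-hand side it is next to C7, one of the two carbons bonded to C1; on the right-hand side it is the inner diene carbon that carries C7 as a methylene end.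

For both members the reaction energy is taken between the separate, relaxed molecules of the two sides, right-hand side less left-hand side; what is compared throughout is the electronic reaction energy in the gas phase; at neither level is a structure relaxed again: reactants and products stand as optimised at B3LYP-D3(BJ)/def2-SVP; which member has the lower, that is the more negative, reaction energy is said only for differences above 1.0 kcal/mol. The chloro member's reaction energy at B3LYP-D3(BJ)/def2-SVP amounts to 31.8 kcal/mol, the cyclopentyl member's to 32.9 kcal/mol: a difference of 1.1 kcal/mol, and the chloro member lies lower. At B3LYP-D3(BJ)/def2-TZVP the reaction energy of the chloro member is 25.6 kcal/mol and that of the cyclopentyl member 26.7 kcal/mol: the chloro member is lower in reaction energy by 1.1 kcal/mol. The difference, the cyclopentyl member's reaction energy less the chloro member's, is itself a reaction energy: that of a formal exchange, the cyclopentyl member's reaction run forwards and the chloro member's run backwards. Between B3LYP-D3(BJ)/def2-SVP and B3LYP-D3(BJ)/def2-TZVP the shifts in reaction energy are -6.2 kcal/mol for the chloro member, -6.2 kcal/mol for the cyclopentyl member: the difference stays at +1.1 kcal/mol, the same to the tenth. For 320 pairs from 264 reactions of the class, one reaction energy shifts by 6.2 kcal/mol and a pair's difference by 0.3 kcal/mol (median sizes); in eight pairs out of ten the difference changes by 0.7 kcal/mol at most; a lower member is named at B3LYP-D3(BJ)/def2-SVP in 192 pairs; at B3LYP-D3(BJ)/def2-TZVP that member stays lower in 162, gives way in 1, and the call is too close in 29; this pair was itself counted. On a further pair from this class, the difference at B3LYP-D3(BJ)/def2-TZVP can be put equal to the one at B3LYP-D3(BJ)/def2-SVP, a rule that is off by 0.7 kcal/mol or less eight times out of ten; of the 192 ranked pairs the ranking survives in 162; one reaction energy alone shifts by 6.2 kcal/mol in the median, at least double the 0.3 kcal/mol of a difference; the accuracy of either level is not what these counts test. In this pair the difference is the same to the tenth at both settings, within the rule's 0.7 kcal/mol; at B3LYP-D3(BJ)/def2-SVP as at B3LYP-D3(BJ)/def2-TZVP, the lower reaction energy belongs to the chloro member.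

How often such an estimate holds was counted on some computed cases of the class; for further cases it may hold less often.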